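`N[C:3](N)([N:2]=O)[CH2:9][CH3:1]`

C1-N2, C9-C1 and C3-N2: which of these bonds have to be made and which broken in `N[C:3](N)([N:2]=O)[CH2:9][CH3:1]>>N[C:3](N)=[CH2:9].O=[N:2][CH3:1]`? What changes in this step is this: a carbon-nitrogen bond forms, a carbon-carbon bond breaks, a carbon-nitrogen bond breaks and a carbon-carbon single bond becomes a double bond; the class of this step holds steps that start from one molecule, taken from two public data sets and computed anew, that share one pattern of such changes with it. The class takes in which changing bonds share an atom and leaves out all else in a structure; in size the members go up to 10 non-hydrogen atoms.

What does the reactant carry at its reacting atoms? It is one molecule built round C3, a carbon with four single bonds: two to amino groups, one to N2 and one to C9. N2 is the nitrogen of a nitroso group, with a double bond to oxygen. C9 is a methylene carbon and carries C1, a methyl carbon, the two making an ethyl group on C3.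

Which bonds does the step change there? C3-N2 breaks, and the nitroso group comes away from C3. C9-C1 breaks, and the methyl group comes away from C9. C1-N2 forms. At the saddle point the reacting atoms C1, N2, C3 and C9 form a ring of four atoms.

What stands on the right of the arrow? Two molecules. One is nitrosomethane, with N2 now bearing C1 and the oxygen. The other is an alkene: C3-C9 rises to a double bond, C3 bears the two amino groups and C9 bears two hydrogens as a methylene end.

The geometries come from B3LYP-D3(BJ)/def2-SVP; the barriers, electronic energies in the gas phase, count from the minimum at the reactant end of the path. This step's barrier reads 67.0 kcal/mol at B3LYP-D3(BJ)/def2-SVP and 76.4 kcal/mol at ωB97M-V/def2-TZVP, a move by +9.4 kcal/mol. In its class, 419 steps computed alike, the same change comes to +3.8 kcal/mol in the median and to between +0.7 kcal/mol and +7.7 kcal/mol in eight of ten: this step lies over the upper end of that span. Here the allowance outweighs the class's median move, +3.8 kcal/mol; what carries over to a next step computed alike is the barrier at B3LYP-D3(BJ)/def2-SVP plus the class's median, with an allowance of 3.9 kcal/mol, as an estimate of the barrier at ωB97M-V/def2-TZVP: the sum lay that near in eight of ten or more of the steps counted. This step's own barriers, 67.0 kcal/mol at B3LYP-D3(BJ)/def2-SVP and 76.4 kcal/mol at ωB97M-V/def2-TZVP, differ by 9.4 kcal/mol; once the median is added the distance is 5.6 kcal/mol (the sum: 70.8 kcal/mol): outside the allowance. This step is one of the 419 steps counted.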